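Look at the reactant with me, `[H]/N=C(/C)C[C:8](=O)/[NH+:1]=[C-:6]/C`, and read it as drawn. C8 is a carbonyl carbon: it carries a double-bonded oxygen, a methylene group on one side and N1 on the other. N1 bears a hydrogen and a formal positive charge, and it is drawn with a double bond to C6. C6 bears a methyl group and a formal negative charge. At the other end of the methylene group sits an imine carbon with its own methyl group, and that part of the molecule is drawn the same on both sides of the arrow.

Now the product, `[H]/N=C(/C)C[C:8](=O)/[C:6](C)=[N:1]/[H]`. What has moved? The acyl carbon C8 has left the nitrogen and is attached to the neighbouring carbon. In labels: C8-N1 breaks and C8-C6 forms. Both formal charges are gone, and N1 is left with its hydrogen and its double bond to C6. Three atoms take part, C8, N1 and C6, and at the saddle point the reacting atoms form a ring of three atoms.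

The saddle point and the minima on either side of it were optimised at B3LYP-D3(BJ)/def2-SVP. The other levels are single points on those geometries. You need a convention to read any of the energies, so take it down now: unless something else is named, an energy here is an electronic energy at B3LYP-D3(BJ)/def2-SVP in the gas phase, and a barrier is counted from the minimum at the reactant end of the path.

How high is the climb for this shift of the acyl group, and how much energy comes back on the product side? For the climb the calculation gives a barrier of 30.1 kcal/mol in electronic energy above the minimum at the reactant end of the path at B3LYP-D3(BJ)/def2-SVP in the gas phase. For the step as a whole it comes to a -29.1 kcal/mol reaction energy in electronic energy between the minima at the two ends of the path at B3LYP-D3(BJ)/def2-SVP in the gas phase.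

What happens to these two numbers on the same geometries at another level? Take the level closest in name to begin with. There you find a barrier of 30.0 kcal/mol in electronic energy above the minimum at the reactant end of the path at B3LYP/def2-SVP//B3LYP-D3(BJ)/def2-SVP in the gas phase, and beside it a -28.4 kcal/mol reaction energy in electronic energy between the minima at the two ends of the path at B3LYP/def2-SVP//B3LYP-D3(BJ)/def2-SVP in the gas phase. As for the shift, in electronic energy in the gas phase, the change from B3LYP-D3(BJ)/def2-SVP to B3LYP/def2-SVP//B3LYP-D3(BJ)/def2-SVP moves the barrier, counted from the minimum at the reactant end of the path, by 0.1 kcal/mol, which counts as about the same.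

And the remaining level? Here the single points yield a barrier of 29.3 kcal/mol in electronic energy above the minimum at the reactant end of the path at ωB97M-V/def2-TZVP//B3LYP-D3(BJ)/def2-SVP in the gas phase. The step as a whole has a -29.3 kcal/mol reaction energy in electronic energy between the minima at the two ends of the path at ωB97M-V/def2-TZVP//B3LYP-D3(BJ)/def2-SVP in the gas phase. Set against the geometry's own level, in electronic energy in the gas phase, the change from B3LYP-D3(BJ)/def2-SVP to ωB97M-V/def2-TZVP//B3LYP-D3(BJ)/def2-SVP moves the barrier, counted from the minimum at the reactant end of the path, by 0.9 kcal/mol, which counts as about the same.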